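How high is the barrier when this ring moves? Turn to the drawing before you answer. `O=C(c1cc(OC)c(cc1)O)[CH2:3][C@H:4]1[CH2:5][C@@H:1]([CH2:6][C@H:2]([O:9]1)[c:7]1cc(c(O)cc1)OC)[OH:8]` Find the ring C4-C5-C1-C6-C2-O9, with O9 as its one oxygen, bonded to both C4 and C2. You see C4 carrying a ketone chain through C3, C2 carrying an aryl ring through C7, and C1 carrying a hydroxyl, O8. The motion is a tetrahydropyran ring passing out of its chair. The chair is the one in which C3 on C4 is equatorial, O8 on C1 is axial and C7 on C2 is equatorial. The path starts from this chair, which need not be the lower one. The origin of both geometries and energies is OrbMol v2, a neural network potential.

The forecaster began from the chair, reasoning that both large carbon groups were well placed and that the small hydroxyl on C1 paid only a modest axial penalty, its syn-axial partners being hydrogens on C4 and C2. Leaving the chair, it argued, meant crossing a half-chair-like region of eclipsed torsions, and it took the cost from carbocyclic rings, trimmed a little because the ring oxygen softens the torsions around C4-O9 and C2-O9. It judged that in the twist-boat the groups on C4 and C2 could stay roughly pseudo-equatorial, though their cis relationship pushed one towards a poorer, more isoclinal position at some small cost. Against that it set the release of the axial O8 and a boat-like approach of C1 towards O9, which let the hydroxyl hydrogen point at O9 in a weak transannular hydrogen bond unavailable in the chair. It therefore placed the end point below the usual value for this ring type. The barrier, it reasoned, gained only partly, as that bond formed late.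

Gas-phase electronic energy is meant, measured from the first minimum, unless noted. The path crosses a saddle point 10.6 kcal/mol above the start in electronic energy. One starting conformer stands behind the barrier. On the barrier in electronic energy the forecaster named 9.5 kcal/mol, which is 1.1 kcal/mol too low. Add vibrations and you get a barrier of 11.0 kcal/mol in free energy at 298 K, low modes treated after Grimme. The potential imitates ωB97M-V in def2-TZVPD.

Where does the path end? The two minima are a chair and a twist-boat. The ring's puckering amplitude is 0.57 Å in the chair, 0.58 Å in the transition state and 0.77 Å in the twist-boat. The end lies 5.8 kcal/mol above the start in electronic energy. In free energy at 298 K the end lies at 5.9 kcal/mol against the start. The guess of 4.0 kcal/mol for end minus start in electronic energy ended up 1.8 kcal/mol too low. The twist-boat holds its place behind a barrier of 4.8 kcal/mol in electronic energy for the way back. The step stops short of the inverted chair, which was not computed.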